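`Clc1ccccc1[C@H:3]1[CH:1]=[CH:8][CH2:9]1>>Clc1ccccc1/[CH:3]=[CH:1]/[CH:8]=[CH2:9]`

`c1ccc(C[C@H:3]2[CH:1]=[CH:8][CH2:9]2)cc1>>c1ccc(C/[CH:3]=[CH:1]/[CH:8]=[CH2:9])cc1`

As drawn, from left to right, either reaction is an electrocyclic ring opening of a cyclobutene.

What stays the same in both reactions is the four-carbon ring and what happens to it. Each starting material is a cyclobutene, a ring of four carbons with one double bond, and each ring carries one substituent. Going round the ring, C3 is bonded to C1, C1 is double-bonded to C8, C8 is bonded to the methylene carbon C9, and C9 is bonded back to C3. The bond that breaks is C3-C9, the single bond between the substituted carbon and the methylene carbon. No new bond forms. In the same step, C3-C1 rises to a double bond, C8-C9 rises to a double bond, and C1-C8 drops to a single bond.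

The one thing changed is the group on C3, which is one of the two atoms of the breaking bond. In the 2-chlorophenyl member, a benzene ring is bonded directly to C3, with chlorine on the ring carbon next to the point of attachment. In the benzyl member, a methylene carbon links C3 to a plain phenyl ring. Each product is an open-chain conjugated diene running from C3 to C9, with a methylene end at C9 and the group on C3 drawn trans to C8.

The kind of energy and the level stay the same throughout: electronic energy, at B3LYP-D3(BJ)/def2-SVP; the energies in both media rest on the geometries optimised in the gas phase; at 1.0 kcal/mol or less a gap counts as too close to call; the two barriers have the same kind of zero: the reactant at its lowest located minimum.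

In the gas phase the barrier is 28.0 kcal/mol for the 2-chlorophenyl member and 33.4 kcal/mol for the benzyl member, a gap of 5.4 kcal/mol with the 2-chlorophenyl member as the lower.

In a conductor-like polarizable continuum model of toluene, the 2-chlorophenyl member has a barrier of 28.0 kcal/mol and the benzyl member one of 33.2 kcal/mol; the 2-chlorophenyl member's is the lower by 5.2 kcal/mol.

Set against the gas phase, the conductor-like model of toluene moves the 2-chlorophenyl member's barrier by 0.0 kcal/mol and the benzyl member's by -0.2 kcal/mol; taken as the benzyl member's barrier less the 2-chlorophenyl member's, the gap is +5.4 kcal/mol in the gas phase and +5.2 kcal/mol in the conductor-like model of toluene, a move of 0.2 kcal/mol.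

Taking the counted pairs of the class together, 177 pairs of 120 reactions, a barrier's move has a median size of 0.1 kcal/mol, a gap's move one of 0.1 kcal/mol, and eight of ten gaps move by no more than 0.2 kcal/mol; where the gap is called in the gas phase, in 110 pairs, the order holds in the conductor-like model of toluene in 108, turns in none and is too close to call in 2; the count takes in this pair too.

Should a further pair of this class come up, the gap in the conductor-like model of toluene is estimated as the gap in the gas phase, plus or minus 0.2 kcal/mol in eight cases of ten; a barrier's own median move, 0.1 kcal/mol, does not exceed a gap's 0.1 kcal/mol; these numbers are on the change of medium alone, not on how true the continuum model is.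

This pair's gap moves by 0.2 kcal/mol, within the allowance of 0.2 kcal/mol; the pair's order holds: the 2-chlorophenyl member has the lower barrier in the gas phase and in the conductor-like model of toluene.

How often such an estimate holds was counted on some computed cases of the class; for further cases it may hold less often.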